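In the step `COC[C@H]1[C@H](C(=O)OC)[C@@:2]2(C)[N:6]=[N:4][C@@H:3]1[N:7]=[N:1]2>>COC[C@H]1[C@H](C(=O)OC)[C:2](C)=[N:6][N:4]=[CH:3]1.[N:7]#[N:1]`, the bridgehead carbon C2 carries a methyl group and the bridgehead carbon C3 carries a hydrogen. The ring carbon bonded to C2 bears a methyl ester group, and the ring carbon bonded to C3 bears a methoxymethyl group. Three bridges of two atoms each join C2 and C3: the pair N1 and N7, the pair N4 and N6, and these two substituted carbons.

As drawn, from left to right, this step is a retro-Diels-Alder loss of dinitrogen from the bicyclic adduct of an azine and an alkene.

The bonds C2-N1 and N7-C3 break, and the pair N1 and N7 leaves as dinitrogen, with N1-N7 rising to a triple bond. In the remaining ring, C2-N6 and C3-N4 rise to double bonds, and N4-N6 drops to a single bond. That ring has six atoms: C2, N6, N4, C3 and the two substituted carbons.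

The saddle point and the minima on both sides were optimised at B3LYP-D3(BJ)/def2-SVP in the gas phase. How high does that saddle point stand above the reactant, and what energy separates the two sides? How far do those numbers differ from one level to the next while the geometries stay as they are? Energies are given in electronic energy at B3LYP-D3(BJ)/def2-SVP in the gas phase, unless something else is named, and a barrier is counted from the reactant at its lowest located minimum. On the optimised structures, the calculation gives a barrier in electronic energy above the reactant at its lowest located minimum at B3LYP-D3(BJ)/def2-SVP in the gas phase that comes to 9.1 kcal/mol. The step carries a -33.6 kcal/mol reaction energy in electronic energy between the separate, relaxed molecules of the two sides at B3LYP-D3(BJ)/def2-SVP in the gas phase.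

Each further level is a single point on those geometries, and each differs from the optimisation level in both functional and basis set. First comes a barrier in electronic energy above the reactant at its lowest located minimum at M06-2X/6-31G(d)//B3LYP-D3(BJ)/def2-SVP in the gas phase that comes to 11.6 kcal/mol. The two sides of the step are separated by a -33.4 kcal/mol reaction energy in electronic energy between the separate, relaxed molecules of the two sides at M06-2X/6-31G(d)//B3LYP-D3(BJ)/def2-SVP in the gas phase. Set against B3LYP-D3(BJ)/def2-SVP, M06-2X/6-31G(d)//B3LYP-D3(BJ)/def2-SVP raises the barrier, counted from the reactant at its lowest located minimum, by 2.4 kcal/mol, both in electronic energy in the gas phase.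

A second single point changes functional and basis set once more. It yields a barrier in electronic energy above the reactant at its lowest located minimum at PBE0-D3(BJ)/def2-TZVP//B3LYP-D3(BJ)/def2-SVP in the gas phase that comes to 11.6 kcal/mol. For the two sides it yields a -29.0 kcal/mol reaction energy in electronic energy between the separate, relaxed molecules of the two sides at PBE0-D3(BJ)/def2-TZVP//B3LYP-D3(BJ)/def2-SVP in the gas phase. Set against B3LYP-D3(BJ)/def2-SVP, PBE0-D3(BJ)/def2-TZVP//B3LYP-D3(BJ)/def2-SVP raises the barrier, counted from the reactant at its lowest located minimum, by 2.5 kcal/mol, both in electronic energy in the gas phase.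

The third single point keeps the basis set of the second and changes the functional. What barrier does it return? It returns a barrier in electronic energy above the reactant at its lowest located minimum at ωB97M-V/def2-TZVP//B3LYP-D3(BJ)/def2-SVP in the gas phase that comes to 12.1 kcal/mol. The step here carries a -36.9 kcal/mol reaction energy in electronic energy between the separate, relaxed molecules of the two sides at ωB97M-V/def2-TZVP//B3LYP-D3(BJ)/def2-SVP in the gas phase. Set against B3LYP-D3(BJ)/def2-SVP, ωB97M-V/def2-TZVP//B3LYP-D3(BJ)/def2-SVP raises the barrier, counted from the reactant at its lowest located minimum, by 3.0 kcal/mol, both in electronic energy in the gas phase.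

The fourth single point changes both functional and basis set again. The series closes with a barrier in electronic energy above the reactant at its lowest located minimum at ωB97X-D/6-311+G(d,p)//B3LYP-D3(BJ)/def2-SVP in the gas phase that comes to 12.6 kcal/mol. Beside it stands a -35.3 kcal/mol reaction energy in electronic energy between the separate, relaxed molecules of the two sides at ωB97X-D/6-311+G(d,p)//B3LYP-D3(BJ)/def2-SVP in the gas phase. Set against B3LYP-D3(BJ)/def2-SVP, ωB97X-D/6-311+G(d,p)//B3LYP-D3(BJ)/def2-SVP raises the barrier, counted from the reactant at its lowest located minimum, by 3.4 kcal/mol, both in electronic energy in the gas phase.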